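We begin with the bonds that change, and we put the whole step on the board first: `[Pd+:4]<-1(<-[P:2](C)(C)C)([c:5]2ccccc2OCCn2nc(N3CCNCC3)ccc2=O)(<-[CH:1](=[CH2:3]1)C(OC)=O)<-[P:6](C)(C)C>>[Pd+:4]<-1(<-[P:6](C)(C)C)([C@H:1]([CH2:3][c:5]21ccccc2OCCn1nc(N2CCNCC2)ccc1=O)C(=O)OC)<-[P:2](C)(C)C`

As drawn, C5-C3 forms, Pd4-C3 breaks and Pd4-C5 loosens. In kind, the step is an insertion of an alkene into a bond between cationic palladium and an aryl carbon. An arrow in the drawing shows a ligand atom that lends electrons to the metal, and arrows from neighbouring carbons stand for one side-on hold. The energies and structures rest on OrbMol v2, which is a neural network potential. At the start Pd4 holds two trimethylphosphine ligands, and beside them it holds the aryl carbon C5 and the alkene C1-C3. The alkene carries a methyl ester on C1, and C3 is a bare methylene. The aryl ring has an ether oxygen on the carbon neighbouring C5, and a methylene chain runs from that oxygen to a ring nitrogen of a pyridazinone, which bears a piperazine. At the start C5 stands across Pd4 from P2, at the end C1 from P6, and no rearranged form was examined. The earlier and later steps of the cycle were not calculated. The alkene starts near the plane of the other ligands, so no turn from an upright form is in the barrier. The complex is a singly charged cation, treated without a counterion.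

The forecaster saw the structures, the type of step, the method and a remark on the start, and no number. The forecaster read the metal as a square-planar cation and found the aryl carbon already beside the alkene, with no isomerisation needed before insertion. C5 was taken to migrate to the unsubstituted end, C3, leaving the metal on the ester-bearing C1, the favoured orientation for an electron-poor alkene, as the metal gained the carbon that stabilises negative charge and the aryl group met the less hindered terminus. The forecaster judged that turning the alkene fully into the plane cost some energy, and it reasoned that the strong phosphine P2 opposite C5 weakened the metal-aryl bond and helped migration. It judged that the cationic metal made the acceptor alkene a reasonable partner, though that alkene held firmly to the metal, and it reasoned that the small phosphines added little push, which pointed to a moderate barrier. The saddle was pictured as a tight cyclic arrangement, with the aryl ring tilted to bridge toward C3 and the ipso carbon keeping contact with the metal. The forecaster reasoned that a strong carbon-carbon sigma bond replacing the alkene pi bond made the step clearly downhill, although it judged that the vacant site in the product, filled only by weak contacts, held back the gain.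

Now we follow the calculated path, starting with the new bond. What do C5 and C3 do along the way? C5-C3 moves from 2.68 Å through 2.06 Å at the saddle point to 1.53 Å. The forecast of 2.05 Å for C5-C3 in the transition structure lay 0.01 Å too short. And how does the metal hold C5 on the way up? Pd4-C5 runs from 2.06 Å in the reactant form to 2.14 Å in the transition state. The guess for Pd4-C5 at the saddle point, 2.13 Å, came out 0.01 Å too short. What happens to the hold on C3? Pd4-C3 goes from 2.42 Å through 2.38 Å in the transition state to 2.74 Å. Pd4-C1 goes from 2.15 Å at the saddle to 2.07 Å in the product form. The alkene bond gets its own line on the board. C1-C3 runs from 1.35 Å through 1.41 Å at the saddle point to 1.52 Å. Next we track the phosphines. Pd4-P2 passes from 2.42 Å through 2.34 Å at the transition state to 2.26 Å. Pd4-P6 runs from 2.28 Å in the reactant form to 2.32 Å at the saddle point and to 2.40 Å in the product form. Where does C5 finish? C5 stays on Pd4 at the end in a looser hold, drawn as an arrow. OrbMol v2 imitates ωB97M-V/def2-TZVPD; a small network trained at this level on like steps corrected the electronic energies. With that settled, we move to the energy column. The scale is gas-phase electronic energy, from the starting form. The forward step faces a 6.0 kcal/mol barrier. A single initial conformer underlies the barrier. On the barrier the forecaster offered 17.0 kcal/mol, which is 11.0 kcal/mol too high. The second minimum sits 17.6 kcal/mol below the first. The forecast of -13.0 kcal/mol for end minus start ended up 4.6 kcal/mol too high. We finish the board by writing down 23.6 kcal/mol for the reverse step.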